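`O=[C:3]1[CH2:2][C@@H:1](c2ncco2)[O:6]1`

Groups on the reacting atoms, as drawn: C1 carries an oxazole ring and one hydrogen, C2 next to it is a plain methylene, C3 is a carbonyl carbon with its exocyclic oxygen, and O6 is the ring oxygen that joins C3 to C1. The step: `O=[C:3]1[CH2:2][C@@H:1](c2ncco2)[O:6]1>>O=[C:3]=[CH2:2].c1coc([CH:1]=[O:6])n1`. The step drawn here, read from left to right, is a [2+2] cycloreversion of a beta-lactone to a ketene and a carbonyl compound.

The reactant is a four-membered lactone, with C1, C2, C3 and O6 as its ring atoms. The oxazole hangs on C1 through its own carbon, the one between the ring nitrogen and the ring oxygen of that five-membered ring. None of the oxazole's bonds changes in this step, and the bond from C1 to the oxazole stays as well. C1 is the one stereocentre of the reactant, with hydrogen, the oxazole, O6 and C2 as its four different substituents.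

Two ring bonds break: C2-C1 and O6-C3. They lie opposite each other in the lactone ring, and each joins an atom of the ketene-to-be to an atom of the aldehyde-to-be. The ring comes apart into two molecules, and every hydrogen stays on the carbon that bore it. C2-C3 rises to a double bond, and C1-O6 rises to a double bond in the same step. In the ketene, C3 now bears double bonds to C2 and to its oxygen, and C2 keeps its two hydrogens. In the aldehyde, C1 bears O6, its hydrogen and the oxazole, and the stereocentre is gone.

Counted from the reactant at its lowest located minimum: electronic energies, gas phase, geometries from B3LYP-D3(BJ)/def2-SVP throughout. From B3LYP/def2-SVP to B3LYP-D3(BJ)/def2-SVP this step's barrier goes from 53.1 kcal/mol to 52.3 kcal/mol: by -0.8 kcal/mol. The 161 steps of its class computed alike show -0.6 kcal/mol in the median for that change, eight of ten between -1.1 kcal/mol and 0.0 kcal/mol: this step lies inside that span. Add the class's median to a barrier at B3LYP/def2-SVP: in eight of ten or more of these steps the sum lay within 0.6 kcal/mol of the barrier at B3LYP-D3(BJ)/def2-SVP; on a next step of the class allow for as much. On this step itself 53.1 kcal/mol with the median added gives 52.5 kcal/mol, 0.2 kcal/mol from the 52.3 kcal/mol at B3LYP-D3(BJ)/def2-SVP: within that allowance. With the geometries unchanged, a better level, ωB97M-V/def2-TZVP, gives this step a barrier of 59.9 kcal/mol.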